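Question: `C[NH:7][N:6](C)[CH:5](C)[OH:1]>>C[NH:7][CH:5](C)[N:6](C)[OH:1]` Is the oxygen atom of the hydroxyl group most negative at the transition state, of the three places on the path?

Answer. The reactant `C[NH:7][N:6](C)[CH:5](C)[OH:1]` is a hydrazine with a methyl group on each nitrogen atom and a hydroxyethyl group on one of them; the product `C[NH:7][CH:5](C)[N:6](C)[OH:1]` has the two nitrogen atoms joined through carbon and the hydroxyl group on nitrogen. C5-N7 forms, N6-O1 forms, C5-O1 breaks, N6-N7 breaks, and the reacting atoms make a ring of four atoms at the transition state.

Reactant end of the path, transition state, product end: in that order, the labelled atoms' IAO charges, at B3LYP-D3(BJ)/def2-SVP, in e: C5 0.20, 0.19, 0.10; O1 -0.53, -0.84, -0.44; N6 -0.17, -0.09, -0.07; N7 -0.31, -0.26, -0.40. O1 is the oxygen atom of the hydroxyl group, bonded to the methyl-bearing carbon C5 in the reactant and to N6 in the product, and of the three places it is at the transition state that O1 is most negative: by 0.31 e against the reactant end of the path, by 0.40 e against the product end. Summed without regard to sign, the charge on the labelled atoms is larger at the transition state than at either end of the path.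

Bond by bond, the Wiberg order (IAO basis, at B3LYP-D3(BJ)/def2-SVP) at the reactant end of the path, the transition state, the product end: C5-N7 0.02, 0.65, 1.02; N6-O1 0.04, 0.23, 0.98; C5-O1 0.98, 0.21, 0.02; N6-N7 1.01, 0.63, 0.03. C5-O1 is the bond from the hydroxyl oxygen to carbon, N6-O1 the bond from the same oxygen to the neighbouring nitrogen that carries a methyl group, and at the transition state C5-O1, which breaks, has gone through 80% of its change in bond order, the most among the bonds that form or break, and N6-O1, which forms, through 20%, the least. The synchronicity at the transition state is 0.72: it is counted over the bonds that form or break (C5-N7, N6-O1, C5-O1 and N6-N7), and 1 would mean that all of them have gone through the same share of their change in bond order. Reactant end of the path, transition state, product end: in that order, the sum of the Wiberg orders of the changing bonds that end at one atom: O1 (N6-O1 and C5-O1): 1.02, 0.44, 1.00, the transition state's the lowest of the three. Of every 100 labelled atoms, in the steps computed for this set as this one was, that have two or more changing bonds and are more negative at the transition state than at either end of the path, the sum of these bonds' orders is lowest at the transition state, by 0.10 or more against both ends, in 95, neither lowest nor highest by that much in 5, and highest in 0; O1 is one of the 95 with the lowest sum at the transition state. For this exchange of the hydroxyl group and the methylamino group between C5 and N6 the calculation gives a barrier of 91.9 kcal/mol in electronic energy above the minimum at the reactant end of the path at ωB97M-V/def2-TZVP//B3LYP-D3(BJ)/def2-SVP in the gas phase.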